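Student: How does this reaction run, from the two separate molecules to the ring?

Tutor: Begin at the reactant end of the path, with the reaction as drawn: `Cl[C:3]#[N+:4][N-:9]c1ccccc1.COC[N:2]=[CH2:7]>>COC[N:2]1[C:3](Cl)=[N:4][N:9](c2ccccc2)[CH2:7]1`. As drawn, from left to right, this step is a 1,3-dipolar cycloaddition of a nitrile imine to an imine.

Take the molecules one at a time. In `Cl[C:3]#[N+:4][N-:9]c1ccccc1`, read along the chain of three atoms C3, N4 and N9. C3 carries the chlorine and is joined to N4 by a triple bond. N4 bears a formal positive charge. N9 bears a formal negative charge and also carries the phenyl ring. In `[CH2:7]=[N:2]COC`, N2 is joined to C7 by a double bond, C7 is a methylene end, and N2 also carries the methoxymethyl group.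

Now compare that with the right-hand side. The product `COC[N:2]1[CH2:7][N:9](c2ccccc2)[N:4]=[C:3]1Cl` holds a new five-membered ring. Its members are N2, C3, N4, N9 and C7. Two bonds form, C3-N2 and N9-C7. Each joins one end of the chain to one end of the double bond. As drawn, N2-C7 drops to a single bond, and C3-N4 is a triple bond on the left and a double bond on the right. N4-N9 is drawn single on both sides.

We need two conventions for the path. The setting, unless another is named: electronic energy, B3LYP-D3(BJ)/def2-SVP, the gas phase, with a barrier measured from the complex of the two partners. Charges are IAO charges and bond orders are Wiberg bond orders in the IAO basis.

Where does the transition state lie? 25% of the stretch of the path in which the bonds change lies before the transition state. Take the atom pairs C3, N2 and N9, C7: at 25% of the stretch of the path in which the bonds change, the electronic energy at B3LYP-D3(BJ)/def2-SVP in the gas phase is 5.6 kcal/mol above the complex of the two partners, with C3-N2 at 2.22 Å (bond order 0.21), N9-C7 at 2.53 Å (0.14). The saddle point of the path carries a barrier of 5.6 kcal/mol above the complex of the two partners, in electronic energy at B3LYP-D3(BJ)/def2-SVP in the gas phase. Beside it stands a barrier of 7.7 kcal/mol above the complex of the two partners, in electronic energy at ωB97M-V/def2-TZVP//B3LYP-D3(BJ)/def2-SVP in the gas phase.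

How far have the bond changes come at that saddle point? Judged by how far the bond changes have come at the transition state, 17% on average (under 40% early, over 60% late), the transition state is early; the per cent of the stretch says where it lies on the way, which is another measure.

Do the two new bonds change together or one after the other? Along the path C3-N2 changes before N9-C7. The path runs in two stages through a single transition state, with no minimum between them. Placed on the path, C3-N2 has made half of its change by 41% of the stretch of the path in which the bonds change, and N9-C7 has made half of its change by 66% of that stretch.

Now stay with the same two pairs and look at N9 and C7 in particular, the pair that closes the ring: at 76% of the stretch of the path in which the bonds change, the electronic energy at B3LYP-D3(BJ)/def2-SVP in the gas phase is 24.5 kcal/mol below the complex of the two partners, with C3-N2 at 1.44 Å (bond order 0.99), N9-C7 at 1.96 Å (0.61).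

From the point at 76% of that stretch the energy has 35.2 kcal/mol yet to fall to the minimum at the product end of the path. The calculation finds a reaction energy that comes to -59.7 kcal/mol between the minima at the two ends of the path, in electronic energy at B3LYP-D3(BJ)/def2-SVP in the gas phase.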